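In the nitrone `C1CC1[N+:9](=[CH2:7])[O-:8]` the carbon C7 is a bare methylene end and the oxygen O8 carries a formal negative charge. Between them stands N9, with a formal positive charge and one further group, here cyclopropyl. In the alkene `FC(F)(F)[CH:6]=[CH2:2]` the carbon C2 is again a bare methylene end, while C6 bears a hydrogen and a trifluoromethyl group. This alkene is the same in every member.

What happens to these atoms? The cyclopropyl member is drawn as `C1CC1[N+:9](=[CH2:7])[O-:8].FC(F)(F)[CH:6]=[CH2:2]>>FC(F)(F)[C@H:6]1[O:8][N:9](C2CC2)[CH2:7][CH2:2]1`. C7-C2 forms and O8-C6 forms. C7-N9 drops to a single bond, and C2-C6 drops to a single bond. The reacting atoms form a ring of five atoms at the transition state. The drawn product is a five-membered ring of O8, N9, C7, C2 and C6, with the trifluoromethyl group on C6 and the varied group on N9.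

What else can sit on N9? The other three nitrones are `[CH2:7]=[N+:9]([O-:8])c1ccccc1` with a phenyl group, `[CH2:7]=[N+:9]([O-:8])CC` with an ethyl group and `[CH2:7]=[N+:9]([O-:8])CC(=O)OC` with a (methoxycarbonyl)methyl group. The atom bound to N9 sorts them. In the ethyl and (methoxycarbonyl)methyl members it is a methylene carbon, and in the second of these an ester stands one carbon away from N9. In the cyclopropyl member it is a carbon of a three-membered ring, and in the phenyl member a carbon of a six-membered ring. The varied group stands on the middle atom of the dipole, and its own atoms are no reacting atoms.

Which member should have the lowest barrier? The forecaster reasoned that the filled pi system of the nitrone would govern the barrier. The forecaster expected that alkyl groups on nitrogen would raise that donor level and ease the addition. It judged that a cyclopropyl group would share electron density with the nitrone better than an ethyl group. The forecaster expected that the cyclopropyl member would have the lowest barrier and that the ethyl member would come next. The forecaster reasoned that the ester would draw density away from the nitrone and that this member would lie above the two simple alkyl cases. The forecaster thought that a phenyl group would spread the density of the dipole into its ring and steady the reactant. It reasoned that this conjugation would be lost at the transition state. The forecaster expected that the phenyl member would have the highest barrier of the four.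

How high are the barriers? Every number from here on comes from the calculation, and unless the sentence names something else, read every energy as electronic energy at ωB97M-V/def2-TZVP on geometries from B3LYP-D3(BJ)/def2-SVP in the gas phase and every barrier as measured from the separated molecules. The blind forecast that the barriers would rise in the order the cyclopropyl member, the ethyl member, the (methoxycarbonyl)methyl member and the phenyl member does not hold: in rising order of the barrier in electronic energy above the separated molecules at ωB97M-V/def2-TZVP//B3LYP-D3(BJ)/def2-SVP in the gas phase: the phenyl member, 6.4 kcal/mol; the (methoxycarbonyl)methyl member, 8.5 kcal/mol, and the ethyl member, 9.1 kcal/mol, about the same; the cyclopropyl member, 10.3 kcal/mol. Across the members the calculation finds a range of 3.9 kcal/mol between the lowest and the highest value of the barrier in electronic energy above the separated molecules at ωB97M-V/def2-TZVP//B3LYP-D3(BJ)/def2-SVP in the gas phase in the series.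

What does closing the ring yield in each member? In the calculation, in rising order of the reaction energy in electronic energy between the separate, relaxed molecules of the two sides at ωB97M-V/def2-TZVP//B3LYP-D3(BJ)/def2-SVP in the gas phase: the phenyl member, -40.8 kcal/mol; the (methoxycarbonyl)methyl member, -39.4 kcal/mol; the cyclopropyl member, -36.9 kcal/mol, and the ethyl member, -36.3 kcal/mol, about the same. Does the reaction energy go along with the barrier here? Among the four members, in every pair that differs in both, the lower barrier in electronic energy above the separated molecules at ωB97M-V/def2-TZVP//B3LYP-D3(BJ)/def2-SVP in the gas phase goes with the lower reaction energy between the separate, relaxed molecules of the two sides; in one further pair the barrier differs though the reaction energy does not.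

The next question concerns the geometry of the saddle point. There the optimised structures have 2.17 Å for C7-C2 and 2.20 Å for O8-C6 at the transition state of the phenyl member and 2.16 Å for C7-C2 and 2.18 Å for O8-C6 at the transition state of the (methoxycarbonyl)methyl member. Beside them stand 2.13 Å for C7-C2 and 2.16 Å for O8-C6 at the transition state of the ethyl member and 2.08 Å for C7-C2 and 2.17 Å for O8-C6 at the transition state of the cyclopropyl member. Does the C7-C2 distance at the transition state go along with the barrier? Among the four members, in every pair that differs in both, the lower barrier in electronic energy above the separated molecules at ωB97M-V/def2-TZVP//B3LYP-D3(BJ)/def2-SVP in the gas phase goes with the longer C7-C2 distance at the transition state; in one further pair the barrier differs though that distance does not.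

A second view of the same point comes from bond orders, and bond orders are Wiberg bond orders in the IAO basis, at B3LYP-D3(BJ)/def2-SVP. As for the place on the path, the transition state is early in all four members. The calculation adds that the two forming bonds have made 32% of their change in bond order on average at the transition state of the phenyl member, and that the two forming bonds have made 34% of their change in bond order on average at the transition state of the (methoxycarbonyl)methyl member. For the other two, the two forming bonds have made 36% of their change in bond order on average at the transition state of the ethyl member, and the two forming bonds have made 38% of their change in bond order on average at the transition state of the cyclopropyl member.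

How evenly do the two new bonds share the change? For this evenness the computed values are a synchronicity of 0.86 at the transition state of the phenyl member and a synchronicity of 0.88 at the transition state of the (methoxycarbonyl)methyl member. Beside them stand a synchronicity of 0.87 at the transition state of the ethyl member and a synchronicity of 0.84 at the transition state of the cyclopropyl member.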